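The groups next to the metal come first, in this pairing of a ruthenium complex with a ketone: `C[C@@H]1C[C:3](=[O:2])[C@H]2C(C)(C)CCC[C@]2(C)[C@H]1CCc1ccoc1.[RuH:4]<-1<-2<-3<-4<-5<-6(<-[cH]7[cH]1[c]2(C)[cH]3[cH]4[c]75C(C)C)[N](S(c1ccc(C)cc1)(=O)=O)CC[NH2:1]6>>C[C@@H]1C[C@@H:3]([OH:2])[C@H]2C(C)(C)CCC[C@]2(C)[C@H]1CCc1ccoc1.[Ru:4]<-1<-2<-3<-4<-56(<-[cH]7[c]5(C)[cH]1[cH]2[c]3([cH]74)C(C)C)[NH:1]CC[N]6S(c1ccc(cc1)C)(=O)=O`. In the starting complex Ru4 holds cymene and a tosylated ethylenediamine. The neural network potential OrbMol v2 produced geometries and energies. The metal Ru4 also holds the hydride H4, and the nitrogen N1, bonded to Ru4, holds the proton H1, while the ketone group O2-C3 sits in a fused carbocyclic skeleton whose side chain ends in an oxygen-containing aromatic ring. The step is the reduction of a carbonyl group by a ruthenium hydride and the amine bound beside it. As drawn, C3-H4 and O2-H1 form, and Ru4-H4 and N1-H1 break. The drawing leaves several matters open. Do the partners drift apart as H1 and H4 cross from one to the other? The two drawn molecules lie together as a single complex at the start and at the end. What can be told of the shape in the first minimum and the second minimum? No bond lengths are given for the start and the end, as too few were checked. Which atoms hold H4 and H1 at the transition state, and how firmly? C3-H4 is 1.28 Å in the transition structure, and Ru4-H4 is 1.91 Å at the saddle point. At the saddle point O2-H1 reads 1.40 Å, and N1-H1 reads 1.14 Å in the transition structure. What becomes of the ketone group and the metal-nitrogen bond there? At the transition state O2-C3 stands at 1.32 Å, and at the saddle point Ru4-N1 stands at 2.10 Å. Do H4 and H1 cross along straight paths? At the saddle point the angle Ru4-H4-C3 comes to 142°, and the angle N1-H1-O2 measures 165° in the transition structure. Does the proton keep pace with the hydride? At the transition state the hydride lies nearer to carbon than to the metal but still bridges both, and the proton is on the move. A stop on the way, at an ion pair in which only the hydride has moved, is not ruled out by this method, and it would mean a second saddle point. How much energy does the passage take? OrbMol v2 was fitted to ωB97M-V/def2-TZVPD, and a small network trained at this level on like steps corrected its electronic energies. Zero-point energy is missing from the electronic energies, and a hydrogen moves in this step. The scale is gas-phase electronic energy, from the starting minimum. The path passes over a saddle point 19.9 kcal/mol above the start. The start is one located arrangement of the partners, in one conformer, which need not be the lowest. The second minimum sits 5.1 kcal/mol above the first, and the profile ends with a barrier that comes to 14.8 kcal/mol for the way back.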